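Bonds to make and break, with the atom labels of the drawing: `COC(=O)[C:1]#[N+:3][S-:7].COC(=O)[C:9]#[C:2]C(F)(F)F>>COC(=O)[c:1]1[n:3][s:7][c:2](C(F)(F)F)[c:9]1C(=O)OC`. The step drawn here, read from left to right, is a 1,3-dipolar cycloaddition of a nitrile sulfide to an alkyne.

Two bonds form, C1-C9 and S7-C2, and the drawing marks none as broken. Two separate molecules stand on the left. The first, `COC(=O)[C:1]#[N+:3][S-:7]`, is an open chain of C1, N3 and S7: C1 is triple-bonded to N3, and N3 is singly bonded to S7. N3 carries a formal plus charge and S7, a terminal atom with no other substituent, carries a formal minus charge. C1 bears a methyl ester group, attached through the carbonyl carbon. The second molecule, `COC(=O)[C:9]#[C:2]C(F)(F)F`, is an alkyne with the triple bond between C9 and C2. Its two ends are different: C9 bears a methyl ester group, and C2 bears a trifluoromethyl group. The partners are joined end to end as drawn, the sulfur end of the chain to the trifluoromethyl carbon and the ester-bearing carbon of the chain to the ester-bearing alkyne carbon. One neutral molecule stands on the right, `COC(=O)[c:1]1[n:3][s:7][c:2](C(F)(F)F)[c:9]1C(=O)OC`, an isothiazole whose five-membered ring runs C1, N3, S7, C2, C9 and back to C1. Neither formal charge appears in it. C1-N3, triple on the left, is drawn as a ring bond on the right, and C9-C2, also triple on the left, is drawn as a ring bond too.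

Each reaction energy is taken between the separate, relaxed molecules of the two sides; the energies are electronic, in the gas phase; the geometries come from B3LYP-D3(BJ)/def2-SVP and stay the same at both levels. This step's reaction energy is -78.7 kcal/mol at B3LYP/def2-SVP and -88.5 kcal/mol at B3LYP-D3(BJ)/def2-SVP, a shift of -9.8 kcal/mol. Within the class, over 396 counted steps, the median shift is -8.8 kcal/mol and eight of ten fall between -10.6 kcal/mol and -7.0 kcal/mol; this step is among those counted and lies inside that span. Given a further step of the class, take 8.8 kcal/mol off its reaction energy at B3LYP/def2-SVP to estimate the one at B3LYP-D3(BJ)/def2-SVP, allowing 1.8 kcal/mol, that span's farthest reach from its median; the margin tells how well the one level can stand in for the other in this class, not how accurate either is. On this step: -78.7 kcal/mol less 8.8 kcal/mol gives -87.5 kcal/mol; at B3LYP-D3(BJ)/def2-SVP the calculation gives -88.5 kcal/mol, 1.0 kcal/mol away, inside the margin. On the same geometries the more reliable ωB97M-V/def2-TZVP gives this step a reaction energy of -97.8 kcal/mol.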